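`[Pd+:4]<-1<-2(<-[P:3](C)(C)CC[P:1]1(C)C)([c:5]1cc(ccc1O)/C=C1/C(=C(C(=O)O1)Cl)c1cc(c(cc1)O)Br)<-[CH2:2]=[CH:6]2C#N`

The organic partner is a hydroxyphenyl group bound to Pd4 through C5, with its hydroxy group on the ring carbon next to C5. Para to that hydroxy group, the ring carries an exocyclic alkene leading to a lactone ring, which bears chlorine and a bromohydroxyphenyl group. The second organic ligand on the metal is the alkene C6-C2, in which C6 bears a cyano group and C2 is a terminal methylene. The task is to estimate the barrier, the energy of the step and the saddle geometry from this drawing: `[Pd+:4]<-1<-2(<-[P:3](C)(C)CC[P:1]1(C)C)([c:5]1cc(ccc1O)/C=C1/C(=C(C(=O)O1)Cl)c1cc(c(cc1)O)Br)<-[CH2:2]=[CH:6]2C#N>>[Pd+:4]<-1<-2<-3(<-[P:3](C)(C)CC[P:1]1(C)C)[C@H:6](C#N)[CH2:2][c:5]13c(ccc([cH]21)/C=C1\OC(C(=C1c1ccc(O)c(c1)Br)Cl)=O)O`. An arrow in the drawing marks a ligand atom that lends electrons to the metal, and arrows from neighbouring carbons stand together for one side-on hold. At the start Pd4 holds bis(dimethylphosphino)ethane, and the system is a cation with one charge, taken without a counterion. In kind, the step is an insertion of an alkene into a bond between cationic palladium and an aryl carbon. In the drawing C5-C2 forms while Pd4-C2 breaks and Pd4-C5 loosens. Both energies and geometries were computed with the neural network potential OrbMol v2. The alkene starts in the plane of the other ligands, so no turn from an upright form is in the barrier. Just this one step of the cycle was calculated. On Pd4, C5 lies opposite P3 at the start and C6 opposite P1 at the end, and no rearranged form was computed. In the end form the chain runs from C5 through C2 to C6, and C6 keeps its cyano group. At the end the ring that moved is held side-on by Pd4, through C5 and a neighbouring carbon, drawn as two arrows.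

The forecaster was given the drawing, the kind of step, the method and a note on the starting form, but no number. The forecaster reasoned that the compact, rigid, electron-rich diphosphine held the aryl group and the alkene firmly cis, leaving little reorganisation to pay. It took the cationic metal and the strong donor P3 to weaken Pd4-C5 and to make aryl migration easy. It judged that the cyano group made the alkene a poor donor but a good acceptor, sending the aryl group to the unsubstituted terminus C2 and the metal to the nitrile-stabilised C6, which trimmed the barrier a little compared with a simple alkene. The hydroxy group beside C5 seemed to add mild bulk and to push electrons into the ring, while the distant lactone substituent seemed to matter little. It regarded the barrier as ordinary for a cationic aryl migration. Weighing a new carbon-carbon sigma bond against the lost alkene pi bond, and a side-on arene contact weaker than the alkene hold, it still judged the change clearly downhill. It pictured a four-centred saddle, early to central, with Pd4-C5 only mildly stretched.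

OrbMol v2 was fitted to ωB97M-V/def2-TZVPD; a small network taught at that level on similar steps corrected the electronic energies. The energies answer the first part of the task. Numbers mean gas-phase electronic energy, measured from the starting form. The path passes through a saddle point 7.3 kcal/mol above the start. The path was traced from one initial conformer. For the barrier the forecast came to 16.0 kcal/mol, 8.7 kcal/mol too high. The step ends 21.9 kcal/mol below its start. The step also has a barrier that comes to 29.2 kcal/mol for the way back. The guess for end minus start, -17.0 kcal/mol, was 4.9 kcal/mol too high.

The geometry answers the second part. At the saddle point C5-C2 stands at 2.03 Å; it is 2.67 Å before the step and 1.52 Å after the step. On C5-C2 at the saddle the forecaster offered 2.02 Å, which is 0.01 Å too short. Pd4-C5 moves from 2.07 Å before the step to 2.14 Å in the transition state. For Pd4-C5 in the transition structure the forecast came to 2.13 Å, 0.01 Å too short. The remaining distances complete the picture of the four atoms and the chelate. At the saddle point Pd4-C2 stands at 2.33 Å; it is 2.34 Å before the step and 2.78 Å after the step. C6-C2 moves from 1.36 Å through 1.43 Å at the saddle to 1.53 Å. Pd4-C6 goes from 2.14 Å in the transition structure to 2.09 Å after the step. Before the step the angle C5-Pd4-C6 is 108°, at the transition state 91°. Pd4-P3 reads 2.29 Å in the transition structure, against 2.36 Å before the step and 2.25 Å after the step, and Pd4-P1 is 2.29 Å at the saddle point, against 2.26 Å before the step and 2.36 Å after the step.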